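Which bonds have to be made and which broken in `CC/[CH:2]=[N+:1](/C)[O-:9].COC(=O)[C:7]#[N:4]>>CC[C@@H:2]1[N:1](C)[O:9][C:7](C(=O)OC)=[N:4]1`? Two bonds form, C2-N4 and O9-C7. C2-N1 drops to a single bond. N4-C7, triple in the cyano group, stands as a double bond in the product. On the left N1 carries a formal positive charge and O9 a formal negative one; on the right both are neutral. C2 bears the ethyl group, N1 a methyl group and C7 the ester group on both sides. The product holds a ring of five atoms: C2, N1, O9, C7 and N4. As drawn, from left to right, this step is a 1,3-dipolar cycloaddition of a nitrone to a cyano group.

At the saddle point the reacting atoms form a ring of five atoms. That saddle point and the minima on both sides were optimised at B3LYP-D3(BJ)/def2-SVP, and every other level here is a single point on those structures. What does a sceptic have to know about a barrier for this step? How far does the number differ from one level to the next on the same structures, and what value stands at each level? What follows is electronic energy at B3LYP-D3(BJ)/def2-SVP in the gas phase, with each barrier counted from the separated molecules, wherever nothing else is named.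

The differences come before the barriers themselves. For the first single point, going from B3LYP-D3(BJ)/def2-SVP to M06-2X/6-31G(d)//B3LYP-D3(BJ)/def2-SVP, in electronic energy in the gas phase, moves the barrier, counted from the separated molecules, by 0.0 kcal/mol: the two values count as about the same. With a second basis set, going from B3LYP-D3(BJ)/def2-SVP to M06-2X/6-311+G(d,p)//B3LYP-D3(BJ)/def2-SVP, in electronic energy in the gas phase, raises the barrier, counted from the separated molecules, by 2.7 kcal/mol. For the third single point, going from B3LYP-D3(BJ)/def2-SVP to ωB97M-V/def2-TZVP//B3LYP-D3(BJ)/def2-SVP, in electronic energy in the gas phase, raises the barrier, counted from the separated molecules, by 2.5 kcal/mol.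

What values stand behind these differences? The starting value is a barrier of 5.9 kcal/mol above the separated molecules, in electronic energy at B3LYP-D3(BJ)/def2-SVP in the gas phase. The first single point has a barrier of 5.9 kcal/mol above the separated molecules, in electronic energy at M06-2X/6-31G(d)//B3LYP-D3(BJ)/def2-SVP in the gas phase. The second comes with a barrier of 8.6 kcal/mol above the separated molecules, in electronic energy at M06-2X/6-311+G(d,p)//B3LYP-D3(BJ)/def2-SVP in the gas phase. The third brings a barrier of 8.4 kcal/mol above the separated molecules, in electronic energy at ωB97M-V/def2-TZVP//B3LYP-D3(BJ)/def2-SVP in the gas phase.

And what of the step as a whole, from the two molecules on the left to the ring on the right? The structures as optimised have a reaction energy that comes to -28.9 kcal/mol between the separate, relaxed molecules of the two sides, in electronic energy at B3LYP-D3(BJ)/def2-SVP in the gas phase. The first single point gives a reaction energy that comes to -35.6 kcal/mol between the separate, relaxed molecules of the two sides, in electronic energy at M06-2X/6-31G(d)//B3LYP-D3(BJ)/def2-SVP in the gas phase. The second yields a reaction energy that comes to -29.8 kcal/mol between the separate, relaxed molecules of the two sides, in electronic energy at M06-2X/6-311+G(d,p)//B3LYP-D3(BJ)/def2-SVP in the gas phase. The third has a reaction energy that comes to -30.3 kcal/mol between the separate, relaxed molecules of the two sides, in electronic energy at ωB97M-V/def2-TZVP//B3LYP-D3(BJ)/def2-SVP in the gas phase.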